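The structures `O=c1o[cH:5][cH:4][cH:7][cH:2]1` and `COC(OC)[CH:8]=[CH2:6]` show at once which groups sit at the reacting carbons. In the ring, C2 stands next to the carbonyl carbon, C5 is bonded to the ring oxygen, and C7 and C4 lie between those two ends. In the alkene, C8 carries the dimethoxymethyl group, while C6 is a bare methylene end. The reaction as drawn is `O=c1o[cH:5][cH:4][cH:7][cH:2]1.COC(OC)[CH:8]=[CH2:6]>>COC(OC)[C@H:8]1[C@H:5]2OC(=O)[C@H:2]([CH:7]=[CH:4]2)[CH2:6]1`. As drawn, from left to right, this step is a Diels-Alder reaction of a 2-pyrone with an alkene. Two bonds form, C2-C6 and C5-C8, and C6-C8 drops to a single bond, while C7-C4 rises to a double bond.

From these structures alone, a forecaster reasoned as follows. The forecaster thought the delocalization of the ring would have to be broken. The forecaster judged the dimethoxymethyl group a weak donor, and it expected a barrier above that of a simple open diene with a simple alkene. The forecaster assumed one transition state for both new bonds, so it expected a single stage. The forecaster argued that C6 would be the more nucleophilic end of the alkene, and it mistook C2 for the most electron-poor site of the ring, whose electron-poor sites are in fact C5, C7 and the carbonyl carbon. The forecaster concluded that C2-C6 should change before C5-C8. The forecaster weighed the expected barrier against the expected energy release, and it concluded that the transition state should be central.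

Now the path itself. What follows is electronic energy at B3LYP-D3(BJ)/def2-SVP in the gas phase wherever nothing else is named, with each barrier counted from the complex of the two partners. By bond order is meant the Wiberg bond order in the IAO basis, by charge the IAO charge. The distances to watch are C2-C6 and C5-C8. At 3% of the stretch of the path in which the bonds change the electronic energy at B3LYP-D3(BJ)/def2-SVP in the gas phase is 10.7 kcal/mol above the complex of the two partners, with C2-C6 at 2.69 Å (bond order 0.06), C5-C8 at 2.62 Å (0.06).

Where does the transition state lie? The transition state comes at 48% of the stretch of the path in which the bonds change. How high is the barrier? The calculation reports a barrier of 24.8 kcal/mol in electronic energy above the complex of the two partners at ωB97M-V/def2-TZVP//B3LYP-D3(BJ)/def2-SVP in the gas phase. Beside it stands a barrier of 21.9 kcal/mol in electronic energy above the complex of the two partners at B3LYP-D3(BJ)/def2-SVP in the gas phase. The blind forecast of 26.0 kcal/mol for the barrier in electronic energy above the complex of the two partners at B3LYP-D3(BJ)/def2-SVP in the gas phase lies 4.1 kcal/mol over the calculated value. The blind forecast that the transition state would be central does not hold: judged by how far the bond changes have come at the transition state, 39% on average (under 40% early, over 60% late), the transition state is early; the per cent of the stretch says where it lies on the way, which is another measure.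

Do C2-C6 and C5-C8 change together or one after the other? C2-C6 is half changed at 56% of the stretch of the path in which the bonds change, and C5-C8 is half changed at 54% of that stretch. On the sequence of these two bonds, the blind forecast that C2-C6 would change before C5-C8 along the path stays open: the calculation does not settle it. The forecast that the path would run in one stage holds: along the path the bonds change in one stage.

Once more, C2-C6 and C5-C8 are the bonds to read. At 49% of the stretch of the path in which the bonds change the electronic energy at B3LYP-D3(BJ)/def2-SVP in the gas phase is 21.9 kcal/mol above the complex of the two partners, with C2-C6 at 2.23 Å (bond order 0.39), C5-C8 at 2.16 Å (0.40). The point at 49% of that stretch is not the path's end: its energy stands 43.9 kcal/mol above the minimum at the product end of the path. The path has a reaction energy in electronic energy between the minima at the two ends of the path at B3LYP-D3(BJ)/def2-SVP in the gas phase that comes to -22.0 kcal/mol.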